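`o1[cH:7][cH:6][cH:3][cH:1]1.C[C:4]([N+](=O)[O-])=[CH2:2]`

Let me look at what is drawn before I think about any energy. Furan, `[cH:3]1[cH:6][cH:7]o[cH:1]1`, has its ring oxygen bonded to C1 and C7. Each of those two carbons carries a hydrogen. C3 is bonded to C1, C6 is bonded to C7, and C3 and C6 are bonded to each other. The other partner is an alkene with two unlike ends. C2 is a bare methylene end. C4 carries a methyl group and one further group, and that further group is what changes from member to member. The varied group stands directly on a reacting atom. I note that and move on.

Now the bonds. The product tells me the pairing, and the nitro member shows it: `o1[cH:7][cH:6][cH:3][cH:1]1.C[C:4]([N+](=O)[O-])=[CH2:2]>>C[C@:4]1([N+](=O)[O-])[C@H:1]2O[C@H:7]([CH:6]=[CH:3]2)[CH2:2]1`. C7 goes to C2 and C1 goes to C4. Two bonds form, C7-C2 and C1-C4, and no bond breaks. C2-C4 drops to a single bond. C7-C6 and C3-C1 drop to single bonds too, and C6-C3 rises to a double bond. The reacting atoms form a ring of six atoms at the transition state. In the product the oxygen is still bonded to C1 and C7, now as a bridge across a new six-membered carbon ring. All of this is shared by the five members.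

What differs? The furan is the same in all five, so I look only at the alkene and sort by the atom attached to C4. The nitro member, `C=C(C)[N+](=O)[O-]`, puts a nitrogen there. The methylsulfonyl member, `C=C(C)S(C)(=O)=O`, puts a sulfur there, with two oxygens and a methyl on it. The other three put a carbon there. In the cyano member, `C=C(C)C#N`, that carbon is triple-bonded to nitrogen. In the acetyl member, `C=C(C)C(C)=O`, and the formyl member, `C=C(C)C=O`, it is a carbonyl carbon. The acetyl member has a methyl on that carbonyl and the formyl member has a hydrogen. That gives me three groups: nitrogen, sulfur, carbon.

How might the barriers line up from the structures alone? The forecaster reasoned that the barrier would depend mainly on how strongly the group on C4 would lower the empty orbital of the alkene. The forecaster expected that the nitro group would be the strongest acceptor and would give the lowest barrier. The forecaster thought that the formyl group would come next, with strong coupling to the alkene. It reasoned that the extra methyl of the acetyl group would raise the orbital energy and would place that member above formyl. The forecaster judged that the cyano group would conjugate less well than a carbonyl and would stand above acetyl. The forecaster expected that the methylsulfonyl group would have the highest barrier, because its sulfur would conjugate weakly and its size would get in the way of the furan.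

Now I need numbers. Unless something else is named, an energy here is an electronic energy at ωB97M-V/def2-TZVP on geometries from B3LYP-D3(BJ)/def2-SVP in the gas phase, and a barrier is counted from the separated molecules. Each member's transition state is the exo one; the endo paths are not compared here. For the sequence of barriers in the calculation, the blind forecast that the barriers would rise in the order the nitro member, the formyl member, the acetyl member, the cyano member and the methylsulfonyl member does not hold: in rising order of the barrier in electronic energy above the separated molecules at ωB97M-V/def2-TZVP//B3LYP-D3(BJ)/def2-SVP in the gas phase: the methylsulfonyl member, 19.2 kcal/mol, and the nitro member, 19.4 kcal/mol, about the same; the cyano member, 21.7 kcal/mol, and the acetyl member, 22.1 kcal/mol, and the formyl member, 22.5 kcal/mol, about the same. Across the series the calculation finds a range of 3.3 kcal/mol between the lowest and the highest value of the barrier in electronic energy above the separated molecules at ωB97M-V/def2-TZVP//B3LYP-D3(BJ)/def2-SVP in the gas phase in the series.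

What changes along with these barriers? I take one quantity at a time. I begin with the reaction energy, as computed. In rising order of the reaction energy in electronic energy between the separate, relaxed molecules of the two sides at ωB97M-V/def2-TZVP//B3LYP-D3(BJ)/def2-SVP in the gas phase: the methylsulfonyl member, -15.9 kcal/mol; the nitro member, -14.7 kcal/mol; the cyano member, -11.7 kcal/mol; the acetyl member, -10.2 kcal/mol, and the formyl member, -9.9 kcal/mol, about the same. Does the reaction energy go along with the barrier here? Among the five members, in every pair that differs in both, the lower barrier in electronic energy above the separated molecules at ωB97M-V/def2-TZVP//B3LYP-D3(BJ)/def2-SVP in the gas phase goes with the lower reaction energy between the separate, relaxed molecules of the two sides.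

Next I look at the transition states themselves. The charges are IAO charges and the bond orders are of Wiberg's kind, in the IAO basis, at B3LYP-D3(BJ)/def2-SVP. I pick one atom to compare, C4, the carbon that carries the varied group. In rising order of the charge on C4 at the transition state: the methylsulfonyl member, -0.26 e; the acetyl member, -0.07 e, and the cyano member, -0.07 e, and the formyl member, -0.07 e, about the same; the nitro member, 0.01 e. Does the charge on C4 at the transition state go along with the barrier? Among the five members, in three of the six pairs that differ in both, the lower barrier in electronic energy above the separated molecules at ωB97M-V/def2-TZVP//B3LYP-D3(BJ)/def2-SVP in the gas phase goes with the more negative charge on C4 at the transition state, in the other three with the more positive: the two do not go one way together.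

Now the two new bonds. I want to see how far each has come in a few members. Across the series, the transition state is central in all five members. I start with the formyl member. C7-C2 stands at 61% of its change in bond order at the transition state of the formyl member, and C1-C4 stands at 25% of its change in bond order. Then the nitro member. C7-C2 stands at 57% of its change in bond order at the transition state of the nitro member, and C1-C4 stands at 31% of its change in bond order. Then the sulfur member of my three groups. C7-C2 stands at 55% of its change in bond order at the transition state of the methylsulfonyl member, and C1-C4 stands at 38% of its change in bond order.

One quantity remains. The distance I want runs between C1 and C4, the two atoms joined next to the varied group. In rising order of the length of C1-C4 at the transition state: the methylsulfonyl member, 2.29 Å; the nitro member, 2.36 Å, and the cyano member, 2.37 Å, about the same; the acetyl member, 2.46 Å; the formyl member, 2.54 Å. Does the C1-C4 distance at the transition state go along with the barrier? Among the five members, in every pair that differs in both, the lower barrier in electronic energy above the separated molecules at ωB97M-V/def2-TZVP//B3LYP-D3(BJ)/def2-SVP in the gas phase goes with the shorter C1-C4 distance at the transition state; in one further pair the barrier differs though that distance does not.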